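How far can the median of a class stand in for one of its members? The question is taken up for a single hydrogen shift, and the structures come before the numbers.

The reactant `C[N:3]1[CH2:9][C@H]1CO` is a ring of three atoms, one nitrogen and two carbons. The nitrogen N3 carries a methyl group, one ring carbon carries a hydroxymethyl group, and the other ring carbon, C9, carries the hydrogen H9. In the product `C[NH+]1[CH-][C@H]1CO` that hydrogen stands on nitrogen. With labels the change is `C[N:3]1[C@H](CO)[CH2:9]1>>C[NH+:3]1[C@H](CO)[CH-:9]1`. Two bonds are involved: N3-H9 forms and C9-H9 breaks. As drawn, the product has a positive formal charge on N3 and a negative one on C9, and the ring itself stays closed. N3 and C9 are direct neighbours, so the reacting atoms N3, H9 and C9 make a ring of three atoms at the transition state.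

To what group of reactions does this step belong, and over how many of them is the group counted? The class is defined by the bonds that form and break (N3-H9 forms, and C9-H9 breaks), by one reactant molecule and by the data set of Grambow, Pattanaik and Green, computed anew at B3LYP-D3(BJ)/def2-SVP; nothing else is shared by rule. The numbers of the class are counted over 52 of the reactions of this class from the data set of Grambow, Pattanaik and Green that we have computed anew, drawn by lot, each with a path of our own that joins its two ends.

The geometry of the saddle point is the first thing the class can be asked about. For the forming bond, the collected transition states yield a median N3-H9 length of 1.18 Å at the transition states of the class and a 90th-percentile N3-H9 length of 1.27 Å. For the breaking bond, they yield a median C9-H9 length of 1.39 Å and a 90th-percentile C9-H9 length of 1.60 Å. What do these numbers say for the present case when it is itself left out of the count? For the bond to nitrogen, the class card's estimate of 1.19 Å for N3-H9 at the transition state, made without this reaction, came out 0.06 Å too long. For the bond to carbon, the class card's estimate of 1.39 Å for C9-H9 at the transition state, made without this reaction, came out 0.05 Å too short. The optimised saddle point of this reaction has lengths of 1.13 Å for N3-H9 and 1.44 Å for C9-H9 at the transition state. As to its place on the path, this is a late transition state.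

The energies come next, and a convention is needed for them: energies are given in electronic energy at ωB97M-V/def2-TZVP//B3LYP-D3(BJ)/def2-SVP in the gas phase, unless something else is named, and a barrier is counted from the minimum at the reactant end of the path. The anchor for the height of the saddle point is a median barrier of the class of 75.6 kcal/mol in electronic energy above the minimum at the reactant end of the path. It is a median over the counted reactions; it is a statistic, and the barrier of this reaction is a separate quantity. How does it serve for this aziridine? For the case at hand, the class card's estimate of 75.7 kcal/mol for the barrier in electronic energy above the minimum at the reactant end of the path at ωB97M-V/def2-TZVP//B3LYP-D3(BJ)/def2-SVP in the gas phase, made without this reaction, came out 5.4 kcal/mol too high. How wide is the miss of such an estimate across the counted reactions? The test by omission yields a mean absolute error of 7.1 kcal/mol for the card's own estimate of the barrier in electronic energy (the median of the other members), each member left out in turn, and for 25% of the members the left-out estimate lies within two kcal/mol of the calculated barrier.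

What remains is the reaction's own profile, which is a calculation of this step and not an estimate. Between its two ends the path has a reaction energy of 44.2 kcal/mol in electronic energy between the minima at the two ends of the path at ωB97M-V/def2-TZVP//B3LYP-D3(BJ)/def2-SVP in the gas phase. For the climb from `CN1C[C@H]1CO` to the saddle point the calculation finds a barrier of 70.3 kcal/mol in electronic energy above the minimum at the reactant end of the path at ωB97M-V/def2-TZVP//B3LYP-D3(BJ)/def2-SVP in the gas phase.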